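`C[C:1](=O)[N:2](C)C[C:5](C)=[O:4]`

As drawn, N2 carries three groups: a methyl group, an acetyl group bonded through its carbonyl carbon C1, and a methylene carbon. That methylene carbon is bonded to C5, the carbonyl carbon of a ketone, which also carries a methyl group and the carbonyl oxygen O4. This step is drawn as `C[C:1](=O)[N:2](C)C[C:5](C)=[O:4]>>C[C:1](=O)[O:4][C:5]1(C)C[N:2]1C`. By its class are meant the steps of two public data sets, computed anew, that share its pattern of bonds formed, broken and changed in order between the same elements.

The reactant is one molecule holding an amide and a ketone. C1 and N2 belong to the amide, and C1 also bears a carbonyl oxygen and a methyl group. C5 and O4 belong to the ketone. N2 and C5 stand one methylene carbon apart, and C1 and O4 share no bond in the reactant. One molecule stands on each side of the arrow, and no other species takes part as drawn.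

Four bonds change between the labelled atoms. N2-C5 forms, joining the nitrogen to the ketone carbon. C1-O4 forms, giving the acetyl carbon the ketone oxygen as a new partner. N2-C1 breaks, so the acetyl group leaves the nitrogen. C5-O4 drops to a single bond. At the saddle point, N2, C1, O4 and C5 form a ring of four atoms.

New in the product is a three-membered ring of N2, C5 and the methylene carbon. N2 now bears its methyl group and two ring bonds. C5 bears its methyl group and O4, and O4 links C5 to the acetyl group as an ester oxygen.

Barriers from the minimum at the reactant end of the path, in electronic energy, in the gas phase, on geometries optimised at B3LYP-D3(BJ)/def2-SVP. +0.2 kcal/mol: by so much this step's barrier moves from B3LYP/def2-SVP, 61.1 kcal/mol, to B3LYP-D3(BJ)/def2-SVP, 61.3 kcal/mol. For that change the class's median is -0.3 kcal/mol over 96 steps computed alike; eight of ten lie between -1.0 kcal/mol and +0.2 kcal/mol; this step lies at the upper edge of that span. Between B3LYP/def2-SVP and B3LYP-D3(BJ)/def2-SVP the class's median move is small, -0.3 kcal/mol: on a next step of this class computed alike it is the allowance that counts: 0.7 kcal/mol around the barrier at B3LYP/def2-SVP with the median added, as in eight of ten or more of these steps. This step's own sum, 60.8 kcal/mol, misses its barrier at B3LYP-D3(BJ)/def2-SVP by 0.5 kcal/mol: within the allowance; without the median added the miss is 0.2 kcal/mol; this step is one of the 96 steps counted.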